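`C/[CH:6]=[CH:1]/[CH:8]=[CH:5]/C.C1CC[C:2](=[S:7])C1`

A methyl group sits on C6 and another on C5 in the step as drawn, `C/[CH:6]=[CH:1]/[CH:8]=[CH:5]/C.C1CC[C:2](=[S:7])C1>>C[C@@H:6]1[CH:1]=[CH:8][C@H:5](C)[S:7][C:2]12CCCC2`. C6 and C5 are the two ends of the diene, each also carrying one hydrogen, and both double bonds of the diene are drawn trans.

What is the other partner? It is a five-membered ring of carbon atoms with a thiocarbonyl group in place of one methylene group. Its thiocarbonyl carbon is C2, which stands between two ring methylene groups, and its double bond goes to S7, a terminal sulfur atom.

As drawn, from left to right, this step is a hetero-Diels-Alder reaction of a diene with a thiocarbonyl compound.

What does the product look like? The single product molecule holds a six-membered ring with one sulfur atom in it, and a five-membered carbocycle shares one atom with that ring. The shared atom is C2.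

Which bonds are new? C6-C2 forms between one diene end and the thiocarbonyl carbon. C5-S7 forms between the other diene end and the sulfur.

Which bonds are gone? Three double bonds are gone, each with its two atoms still joined: C6-C1 drops to a single bond, C8-C5 drops to a single bond, and C2-S7 drops to a single bond. C1-C8 rises to a double bond, the one double bond of the product.

What becomes of the methyl groups? The methyl group on C6 now stands next to C2, the methyl group on C5 stands next to S7, and both C6 and C5 are drawn as stereocentres.

Energies, geometries and harmonic frequencies alike come from B3LYP-D3(BJ)/def2-SVP, gas phase; in this class two molecules become one; both reaction energies are differences between the separate, relaxed molecules of the two sides, product side less reactant side; each species counts as an ideal gas at 1 atm, 298.15 K; what is called the entropy term is minus the temperature times the change of entropy: plus where entropy is lost, minus where it is gained.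

This step's reaction energy: -33.0 kcal/mol in electronic energy, -14.2 kcal/mol in free energy; the correction is +18.8 kcal/mol.

+15.3 kcal/mol is the entropy term by itself: two freely moving molecules have become one, which trades translation and rotation for vibration; beside the entropy term stands +3.5 kcal/mol of zero-point energy and thermal enthalpy.

Taking every class together, over 30,148 computed steps in which two molecules become one, none larger than 28 non-hydrogen atoms, the corrections centre on a median of +18.1 kcal/mol, with four in five between +16.0 kcal/mol and +19.8 kcal/mol; without a class to go by, the rule by the count of molecules gives the estimate: the electronic reaction energy plus 18.1 kcal/mol, with a margin of 2.1 kcal/mol. That margin comes from the classes counted, most of them cycloadditions, and does not hold for every class: many steps that join two molecules add only about 15 kcal/mol.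

+17.9 kcal/mol is the median correction of 160 counted steps of this one class; four in five of them lie from +16.9 kcal/mol to +18.9 kcal/mol; this step lies inside that range.

On a further step of the class the estimate of the reaction energy in free energy is its electronic reaction energy plus 17.9 kcal/mol, with a margin of 1.0 kcal/mol, and at least four in five of the counted corrections lie that near the median; the two margins come from how far the corrections scatter; the error of the level itself is in neither.

The rule by the count of molecules, worked on this step, gives -14.9 kcal/mol where the calculation has -14.2 kcal/mol: 0.7 kcal/mol apart, inside that rule's margin of 2.1 kcal/mol.

Worked with the class's median, -33.0 kcal/mol plus 17.9 kcal/mol comes to -15.1 kcal/mol, which lies 0.9 kcal/mol from the computed -14.2 kcal/mol, inside the class's margin of 1.0 kcal/mol; on this step the rule by the count of molecules is the closer of the two.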